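Note for later: start from the groups on and next to the reacting atoms in `O=[C:5]=[CH:4]/[CH:9]=[C:2](/c1cc(F)cc(F)c1)[CH:7]=[CH2:1]>>O=[C:5]1[CH2:1][CH:7]=[C:2](c2cc(F)cc(F)c2)[CH:9]=[CH:4]1`. The step drawn here, read from left to right, is a six-electron ring closure of a dienylketene to a cyclohexa-2,4-dienone. On the left, C5 is the central carbon of the ketene, with a double bond to oxygen, a double bond to C4 and no hydrogen. C4 has one hydrogen and links the ketene to C9, which also has one hydrogen. C9 is double-bonded to C2, a carbon with no hydrogen. C2 carries the aryl group, a phenyl ring with a fluorine at each meta position, and it also carries a vinyl group. In that vinyl group, C7 has one hydrogen and C1 is the methylene end. The open chain therefore has the ketene carbon C5 at one end and the methylene carbon C1 at the other. The product on the right is a six-membered ring of carbon atoms with a ketone group and an aryl group on it. Going round it, the order is C5, C1, C7, C2, C9, C4 and back to C5. C5 is the ketone carbon, C1 is a ring methylene between C5 and C7, and the aryl-bearing C2 stands opposite C5. The one new bond is C5-C1, and it closes the ring. No bond breaks as drawn. C5-C4 drops to a single bond. C9-C2 drops to a single bond. C7-C1 drops to a single bond. C4-C9 rises to a double bond. C2-C7 rises to a double bond. Reaction energies are differences between the minima at the two ends of the path; the comparison is of electronic energies in the gas phase; only the level of the energy changes: the geometries are those of B3LYP-D3(BJ)/def2-SVP. At M06-2X/def2-TZVP this step's reaction energy is -26.4 kcal/mol; at ωB97M-V/def2-TZVP it is -28.5 kcal/mol: a shift of -2.1 kcal/mol. In this class, with 67 steps counted, the median shift is -2.0 kcal/mol and eight of ten fall between -2.4 kcal/mol and -1.8 kcal/mol; this step, one of those counted, lies inside that span. As to a further step of the class, its reaction energy at M06-2X/def2-TZVP less 2.0 kcal/mol stands for the one at ωB97M-V/def2-TZVP, usually to within 0.4 kcal/mol, as far as that span reaches from the median; the margin is on the shift between the two levels alone, not on how accurate either level is. Worked on this step, -26.4 kcal/mol less 2.0 kcal/mol makes -28.4 kcal/mol; the calculation at ωB97M-V/def2-TZVP has -28.5 kcal/mol, a gap of 0.1 kcal/mol, inside the margin.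

How often such an estimate holds was counted on some computed cases of the class; for further cases it may hold less often.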